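The reactant `C[CH2:2][CH:1]([OH:7])COC(N)(N)O` is a secondary alcohol. C1 carries the hydroxyl group, made of O7 and H7, and it is bonded to C2, the methylene carbon of an ethyl group. The remaining carbon substituent on C1 is a methylene group that leads through an ether oxygen to a carbon bearing two amino groups and a hydroxyl group. The products are the aldehyde `NC(N)(O)OC[CH:1]=[O:7]` and ethane, `C[CH3:2]`. Reading one side against the other gives the bond changes. O7-H7 breaks, C1-C2 breaks, and C2-H7 forms. C1-O7 rises to a double bond. The hydrogen H7 passes from oxygen to the carbon next but one, and the reacting atoms O7, C1, C2 and H7 make up a ring of four atoms at the transition state.

From the structures alone, the forecaster reasoned that breaking a carbon-carbon bond and an oxygen-hydrogen bond through so small a ring should be very costly. It reasoned that nothing on C1 would stabilise the new carbonyl carbon beyond what any aldehyde has, and that C2 would take up the hydrogen as a plain alkyl carbon with no helping group. The ether-linked substituent was thought to be too remote to affect the reacting atoms, so the forecaster expected a barrier like that of the simplest alcohol fragmentations of this kind. On the sequence, the forecaster argued that the ring would keep H7 between O7 and C2 while C1-C2 stretches, so that the loss of O7-H7 and the making of C2-H7 should go together. The forecaster judged that the amount of bond cleavage should put the transition state near the middle of the path. It pictured a single saddle point with no intermediate, so the path would run in one stage.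

Two conventions are needed to follow the path. For the energies, the level is B3LYP-D3(BJ)/def2-SVP in the gas phase and the energies are given in electronic energy, unless something else is named; a barrier is counted from the minimum at the reactant end of the path. For the bonds, bond orders are Wiberg bond orders in the IAO basis.

On the way up, the thing to look at is where H7 stands between O7 and C2 and how long C1-C2 has become: at 23% of the stretch of the path in which the bonds change the electronic energy at B3LYP-D3(BJ)/def2-SVP in the gas phase is 71.6 kcal/mol above the minimum at the reactant end of the path, with C2-H7 at 1.63 Å (bond order 0.09), O7-H7 at 1.13 Å (0.57), C1-C2 at 1.93 Å (0.74). The top of the path is then an 85.8 kcal/mol barrier in electronic energy above the minimum at the reactant end of the path at B3LYP-D3(BJ)/def2-SVP in the gas phase. A single-point energy on the same geometries gives an 87.2 kcal/mol barrier in electronic energy above the minimum at the reactant end of the path at ωB97M-V/def2-TZVP//B3LYP-D3(BJ)/def2-SVP in the gas phase. On the height, the blind forecast of 80.0 kcal/mol for the barrier in electronic energy above the minimum at the reactant end of the path at B3LYP-D3(BJ)/def2-SVP in the gas phase came out 5.8 kcal/mol too low.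

Where does this summit lie among the bond changes? The transition state comes at 36% of the stretch of the path in which the bonds change. The blind forecast that the transition state would be central holds: judged by how far the bond changes have come, the transition state is central.

Next comes the sequence of the two bonds to H7. O7-H7 reaches half of its change at 28% of the stretch of the path in which the bonds change, and C2-H7 reaches half of its change at 45% of that stretch. The blind forecast that the two bonds would change together along the path has the numbers leaning against it: they put O7-H7 ahead of C2-H7, though not by enough on every measure for a firm call.

Beyond the summit the question is what remains between the ethyl carbon and the carbonyl carbon, and how the former H7 sits on C2: at 74% of the stretch of the path in which the bonds change the electronic energy at B3LYP-D3(BJ)/def2-SVP in the gas phase is 55.8 kcal/mol above the minimum at the reactant end of the path, with C2-H7 at 1.07 Å (bond order 0.75), O7-H7 at 1.72 Å (0.01), C1-C2 at 2.18 Å (0.10). As to the shape of the whole profile, the blind forecast that the path would run in one stage holds: the path runs in one stage.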